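Which groups sit on and next to the reacting atoms in `CC[CH2:7][C:6][N:2](C)C>>CC/[CH:7]=[CH:6]\[N:2](C)C`? C6 carries the dimethylamino group through N2, and N2 bears two methyl groups. Apart from N2, the one neighbour of C6 is C7. No hydrogen stands on C6 in the reactant, and C6 is drawn with two bonds in all. C7, its neighbour in the chain, bears two hydrogens, one of them named H7, and an ethyl group.

As drawn, from left to right, this step is a 1,2-shift of hydrogen in a singlet carbene.

Which atoms take part in the change? Three atoms carry it: H7, C7 and C6. The hydrogen named H7 is the one that travels, while the second hydrogen on C7 stays where it is. The ethyl group stays on C7 and the dimethylamino group stays on C6. No bond inside the ethyl group changes, and none between N2 and its methyl groups. Neither molecule holds a ring, and the heavy atoms of the chain keep their sequence from one end to the other.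

Which bonds change between the named atoms? H7-C7 breaks. H7-C6 forms. C7-C6 rises to a double bond. C6-N2 is drawn as a single bond in the reactant and in the product.

What does each reacting atom bear in the product? C6 now bears the former H7 and the dimethylamino group, C7 bears one hydrogen and the ethyl group, and these two groups stand on the same side of the new double bond, as drawn.

Counted from the reactant at its lowest located minimum: electronic energies, gas phase, geometries from B3LYP-D3(BJ)/def2-SVP throughout. The barrier of this step: 31.7 kcal/mol at B3LYP-D3(BJ)/def2-SVP; 34.0 kcal/mol at ωB97M-V/def2-TZVP; the move, +2.3 kcal/mol. For that change the class's median is +0.8 kcal/mol over 117 steps computed alike; eight of ten lie between -0.7 kcal/mol and +2.2 kcal/mol; this step lies over the upper end of that span. For a next step of this class computed alike: add the class's median to the barrier at B3LYP-D3(BJ)/def2-SVP and allow for 1.5 kcal/mol: in eight of ten or more of these steps the sum lay that near the barrier at ωB97M-V/def2-TZVP. This step's own sum, 32.5 kcal/mol, misses its barrier at ωB97M-V/def2-TZVP by 1.5 kcal/mol: within the allowance; that allowance is the span's longer side: a step can lie beyond the nearer end of the span and within the allowance; taken as it is, the barrier at B3LYP-D3(BJ)/def2-SVP misses that at ωB97M-V/def2-TZVP by 2.3 kcal/mol; this step is one of the 117 steps counted.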